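In `C1[C@H]2C[O:5][CH2:3][C@@H]12>>C1[C@H]2C[O+:5]=[C-:3][C@@H]12.[H][H]`, one bond has to be made, H3a-H3b, and two have to be broken, C3-H3a and C3-H3b. What is called its class here: steps of two public data sets, computed anew, whose bonds form, break and change in order between the same elements and in the same pattern as this one's.

Reading the left side as I would any substrate drawing, I see a small bicyclic ether of five carbons and one oxygen. A five-membered ring holds O5, C3, two ring-fusion carbons and a second methylene carbon. A three-membered all-carbon ring shares the bond between the two ring-fusion carbons and adds one methylene of its own. O5 is a plain ether oxygen, with single bonds to C3 and to that second methylene carbon. C3 is a methylene carbon: it carries H3a and H3b, and its remaining bond runs to a ring-fusion carbon, which also belongs to the three-membered ring. Each ring-fusion carbon carries one hydrogen of its own and is a stereocentre as drawn. The molecule has no substituents.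

Both departing hydrogens are on the one carbon, and they leave as a molecule of dihydrogen, the second species on the right side. At the saddle point C3, H3a and H3b form a three-membered ring, and O5-C3 lies outside that ring. In the same step O5-C3 rises to a double bond. In the organic product C3 bears no hydrogen and a formal negative charge, and O5 bears a formal positive charge.

Barriers from the minimum at the reactant end of the path, in electronic energy, in the gas phase, on geometries optimised at B3LYP-D3(BJ)/def2-SVP. This step's barrier is 84.7 kcal/mol at B3LYP/def2-SVP and 84.1 kcal/mol at B3LYP-D3(BJ)/def2-SVP: it moves by -0.6 kcal/mol. That move has a median of -0.7 kcal/mol in its class (75 steps computed alike) and runs from -0.9 kcal/mol to -0.5 kcal/mol in eight of ten: this step lies inside that span. The barrier at B3LYP/def2-SVP with the class's median added came within 0.2 kcal/mol of the barrier at B3LYP-D3(BJ)/def2-SVP in eight of ten or more of these steps: allow for as much on a next step of the class. On this step itself 84.7 kcal/mol with the median added gives 84.0 kcal/mol, 0.1 kcal/mol from the 84.1 kcal/mol at B3LYP-D3(BJ)/def2-SVP: within that allowance; with nothing added the two barriers lie 0.6 kcal/mol apart; this step is one of the 75 steps counted.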